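`c1ccc(/[CH:6]=[CH:9]\[CH2:7][N:8]=[N+:4]=[N-:2])nc1`

Good morning, everyone. Begin with me at the reactant end of the path, where every bond stands as drawn. You are looking at a pyridine ring with a three-carbon chain on the ring carbon next to the ring nitrogen. C6 is the chain carbon joined to the ring, C6 and C9 share a double bond, and C9 is joined to the methylene carbon C7. C7 carries the azide through N8, and the azide runs on through N4 to N2, with the positive formal charge on N4 and the negative one on N2. Here is the whole step as drawn: `c1ccc(/[CH:6]=[CH:9]\[CH2:7][N:8]=[N+:4]=[N-:2])nc1>>c1ccc([C@@H:6]([N:2]=[N+:4]=[N-:8])[CH:9]=[CH2:7])nc1`.

As drawn, from left to right, this step is a [3,3]-sigmatropic shift of an allylic azide (Winstein rearrangement).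

Now read the right side against the left, atom by atom. C6 has kept the ring, and it now carries the azide through N2. N2-C6 forms and N8-C7 breaks. The azide has turned end for end: N8 is now the terminal nitrogen with the negative formal charge, and N4 keeps the positive one. C7-C9 rises to a double bond, and C9-C6 drops to a single bond, which leaves C7 as a terminal methylene carbon.

Two conventions now. The setting, unless another is named: electronic energy, B3LYP-D3(BJ)/def2-SVP, the gas phase; a barrier is measured from the minimum at the reactant end of the path. For the bonds, by bond order is meant the Wiberg bond order in the IAO basis.

Keep your eye on N2 and C6, and on N8 and C7. The point at 2% of the stretch of the path in which the bonds change has an electronic energy at B3LYP-D3(BJ)/def2-SVP in the gas phase of 9.9 kcal/mol above the minimum at the reactant end of the path, with 2.64 Å for N2-C6 (bond order 0.04), 1.55 Å for N8-C7 (0.87).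

Do the two bonds change together, or one after the other? Along the path N8-C7 changes before N2-C6. In numbers, N8-C7 has made half of its change by 34% of the stretch of the path in which the bonds change, and N2-C6 has made half of its change by 58% of that stretch.

Where does the transition state lie on this stretch? The transition state is reached at 48% of that stretch. And how high is it? The climb comes out as a 26.5 kcal/mol barrier at B3LYP-D3(BJ)/def2-SVP in the gas phase, in electronic energy, above the minimum at the reactant end of the path. Next to that figure stands a 28.5 kcal/mol barrier at ωB97M-V/def2-TZVP//B3LYP-D3(BJ)/def2-SVP in the gas phase, in electronic energy, above the minimum at the reactant end of the path.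

How far have the bonds come at that saddle point, on the scale of their bond orders? At the transition state the two forming and breaking bonds stand, on average, at 52% of their change in bond order; under 40% counts as early and over 60% as late, so it is central; the per cent of the stretch measures something else, the place on the way. Which of the two has come further there? At the transition state, N8-C7 is further along than N2-C6.

Now look once more at the pair N2 and C6, and at the pair N8 and C7. The point at 51% of the stretch of the path in which the bonds change has an electronic energy at B3LYP-D3(BJ)/def2-SVP in the gas phase of 26.4 kcal/mol above the minimum at the reactant end of the path, with 2.08 Å for N2-C6 (bond order 0.38), 2.25 Å for N8-C7 (0.27). The path goes on beyond the point at 51% of that stretch: the energy there is still 21.0 kcal/mol above the minimum at the product end of the path. The calculation arrives at a 5.4 kcal/mol reaction energy at B3LYP-D3(BJ)/def2-SVP in the gas phase, in electronic energy, between the minima at the two ends of the path.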